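`C[N-:7][N+:8]#[C:1]C(F)(F)F.COC(OC)[C:4]#[C:2]C`

You asked: if the group on C4 of the alkyne is changed, how far does the barrier of this ring closure move, and what else changes from member to member?

Start with the drawing, taking the dimethoxymethyl member as the model: `C[N-:7][N+:8]#[C:1]C(F)(F)F.COC(OC)[C:4]#[C:2]C>>COC(OC)[c:4]1[c:1](C(F)(F)F)[n:8][n:7](C)[c:2]1C`. The partner `C[N-:7][N+:8]#[C:1]C(F)(F)F` has a trifluoromethyl group on C1 and a methyl group on N7, and N8 stands between those two atoms. The alkyne `C[C:2]#[C:4]C(OC)OC` carries a methyl group on C2 and the varied group on C4. In each member two new bonds form, C1-C4 and N7-C2, and the reacting atoms make a ring of five atoms at the transition state. The product `COC(OC)[c:4]1[c:1](C(F)(F)F)[n:8][n:7](C)[c:2]1C` holds that ring, with the trifluoromethyl group on C1 next to C4 and the methyl group on C2 next to N7. The group that changes therefore sits directly on a reacting carbon.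

As drawn, the four members fall into two pairs. In the dimethoxymethyl and acetoxymethyl members, C4 holds a saturated carbon. In the former that carbon bears two methoxy groups, and in the latter it is a methylene whose oxygen belongs to an ester group. In the pentafluorophenyl and 3-furyl members, C4 holds a ring carbon directly: a six-membered ring with five fluorine atoms in one, and a five-membered ring with one oxygen in the other.

The forecaster reasoned that the barrier would depend on how the group tunes the alkyne electronically. The forecaster thought that conjugated, electron-poor alkynes would react with the lowest barriers. The forecaster expected that the pentafluorophenyl member would have the lowest barrier because its ring would withdraw electrons and conjugate with the triple bond. The 3-furyl member should come second because its ring would conjugate as well but activate the alkyne less. The forecaster reasoned that the two saturated groups would offer an inductive pull and no conjugation. The forecaster expected that the acetoxymethyl member would stand third because its slender arm could swing aside. The dimethoxymethyl group would branch right at the carbon attached to C4, and the forecaster judged that this member would have the highest barrier.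

Now to the calculation. For the numbers from here on, unless the sentence names something else, read every energy as electronic energy at ωB97M-V/def2-TZVP on geometries from B3LYP-D3(BJ)/def2-SVP in the gas phase and every barrier as measured from the complex of the two partners. The blind forecast that the barriers would rise in the order the pentafluorophenyl member, the 3-furyl member, the acetoxymethyl member and the dimethoxymethyl member stays open: the calculation does not settle it: in rising order of the barrier in electronic energy above the complex of the two partners at ωB97M-V/def2-TZVP//B3LYP-D3(BJ)/def2-SVP in the gas phase: the 3-furyl member, 14.5 kcal/mol, and the dimethoxymethyl member, 14.6 kcal/mol, and the pentafluorophenyl member, 14.6 kcal/mol, and the acetoxymethyl member, 15.2 kcal/mol, about the same. The calculation leaves a range of 0.7 kcal/mol between the lowest and the highest value of the barrier in electronic energy above the complex of the two partners at ωB97M-V/def2-TZVP//B3LYP-D3(BJ)/def2-SVP in the gas phase in the series.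

Does the energy of the whole step separate the members? The calculation gives a reaction energy of -110.3 kcal/mol in electronic energy between the minima at the two ends of the path at ωB97M-V/def2-TZVP//B3LYP-D3(BJ)/def2-SVP in the gas phase for the dimethoxymethyl member. Next to it stands a reaction energy of -110.5 kcal/mol in electronic energy between the minima at the two ends of the path at ωB97M-V/def2-TZVP//B3LYP-D3(BJ)/def2-SVP in the gas phase for the acetoxymethyl member. The partner with the fluorinated ring brings a reaction energy of -111.4 kcal/mol in electronic energy between the minima at the two ends of the path at ωB97M-V/def2-TZVP//B3LYP-D3(BJ)/def2-SVP in the gas phase for the pentafluorophenyl member. The remaining alkyne brings a reaction energy of -112.1 kcal/mol in electronic energy between the minima at the two ends of the path at ωB97M-V/def2-TZVP//B3LYP-D3(BJ)/def2-SVP in the gas phase for the 3-furyl member.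

For the bonds and atoms that come next, by bond order is meant the Wiberg bond order in the IAO basis, by charge the IAO charge, at B3LYP-D3(BJ)/def2-SVP. How far has the ring closure come at the saddle point? The transition state is early in all four members. Take the two new bonds member by member. C1-C4 stands at 17% of its change in bond order at the transition state of the dimethoxymethyl member, and N7-C2 stands at 14% of its change in bond order. At the transition state of the dimethoxymethyl member, C1-C4 and N7-C2 are about equally far along. C1-C4 stands at 16% of its change in bond order at the transition state of the acetoxymethyl member, and N7-C2 stands at 13% of its change in bond order. Then C1-C4 stands at 17% of its change in bond order at the transition state of the pentafluorophenyl member, and N7-C2 stands at 15% of its change in bond order. C1-C4 stands at 17% of its change in bond order at the transition state of the 3-furyl member, and N7-C2 stands at 15% of its change in bond order.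

Now the distance from N7 to C2 itself. In rising order of the length of N7-C2 at the transition state: the pentafluorophenyl member, 2.39 Å, and the 3-furyl member, 2.41 Å, about the same; the dimethoxymethyl member, 2.46 Å, and the acetoxymethyl member, 2.48 Å, about the same.

Charge comes next, on the two alkyne carbons. In rising order of the charge on C2 at the transition state: the 3-furyl member, -0.02 e, and the acetoxymethyl member, -0.02 e, and the dimethoxymethyl member, -0.02 e, about the same; the pentafluorophenyl member, 0.01 e. At the other alkyne carbon, the calculation assigns a charge of -0.10 e on C4 at the transition state of the dimethoxymethyl member and a charge of -0.09 e on C4 at the transition state of the acetoxymethyl member. Beside these stand a charge of -0.08 e on C4 at the transition state of the pentafluorophenyl member and a charge of -0.07 e on C4 at the transition state of the 3-furyl member.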